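Student: What happens, bond by bond, when `C=CC=O` meets `C=COC`?

Tutor: Let us take it slowly, and begin with the drawing: `[CH2:1]=[CH:9][CH:8]=[O:5].CO[CH:7]=[CH2:4]>>CO[C@H:7]1[O:5][CH:8]=[CH:9][CH2:1][CH2:4]1`. In the first molecule, C1 is a methylene end, doubly bonded to C9. C9 is joined to C8, and C8 is doubly bonded to O5. In the second molecule, C4 is a methylene end, doubly bonded to C7, and C7 carries the methoxy group. The new bonds are C1-C4 and O5-C7. Together with C9 and C8 they close a ring of six atoms, with the methoxy group still on C7. In the drawn ring, C9-C8 rises to a double bond, while C1-C9, C8-O5 and C4-C7 each drop to a single bond.

The step drawn here, read from left to right, is a hetero-Diels-Alder reaction of a heterodiene with an alkene.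

A blind forecaster looked at these structures and expected a polarized pairing. The forecaster reasoned that O5 would pull density out of the conjugated system and leave C1 as the electrophilic end. It expected the methoxy group on C7 to push density onto C4. It concluded that C1-C4 should form first and that O5-C7 should trail it. It thought the methoxy oxygen could stabilize a developing cationic centre at C7. The forecaster expected a single stage with no intermediate. It guessed a barrier from the simplicity of the two partners. It reasoned that an exothermic step with C1-C4 formed ahead of O5-C7 should have a central transition state.

Now let us follow the path itself from the reactant end. Unless something else is named, an energy here is an electronic energy at B3LYP-D3(BJ)/def2-SVP in the gas phase and a barrier is counted from the complex of the two partners. The charges are IAO charges and the bond orders are of Wiberg's kind, in the IAO basis.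

Watch C1-C4 and O5-C7: once 3% of the stretch of the path in which the bonds change lies behind, the electronic energy at B3LYP-D3(BJ)/def2-SVP in the gas phase has come to 6.0 kcal/mol above the complex of the two partners; C1-C4 measures 2.59 Å (bond order 0.09), O5-C7 measures 2.68 Å (0.04).

Where does the transition state lie? The transition state comes at 37% of the stretch of the path in which the bonds change. The blind forecast that the transition state would be central does not hold: at the transition state the two forming bonds stand, on average, at 34% of their change in bond order; under 40% counts as early and over 60% as late, so it is early; the per cent of the stretch measures something else, the place on the way.

And how high is that saddle point? One answer is a barrier of 19.2 kcal/mol in electronic energy above the complex of the two partners at ωB97M-V/def2-TZVP//B3LYP-D3(BJ)/def2-SVP in the gas phase. The path's own answer is a barrier of 14.3 kcal/mol in electronic energy above the complex of the two partners at B3LYP-D3(BJ)/def2-SVP in the gas phase. The blind forecast of 21.0 kcal/mol for the barrier in electronic energy above the complex of the two partners at B3LYP-D3(BJ)/def2-SVP in the gas phase proved 6.7 kcal/mol too high.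

Do C1-C4 and O5-C7 change together, or one after the other? The blind forecast that C1-C4 would change before O5-C7 along the path holds: along the path C1-C4 changes before O5-C7. In numbers, C1-C4 has made half of its change by 37% of the stretch of the path in which the bonds change, and O5-C7 has made half of its change by 66% of that stretch. As for the shape of the path, the blind forecast that the path would run in one stage holds: the path runs in one stage.

Now look at C1-C4 and O5-C7 once again: once 74% of the stretch of the path in which the bonds change lies behind, the electronic energy at B3LYP-D3(BJ)/def2-SVP in the gas phase has come to 2.8 kcal/mol below the complex of the two partners; C1-C4 measures 1.57 Å (bond order 0.95), O5-C7 measures 1.96 Å (0.55).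

At 74% of that stretch the path is not yet at its end: the energy there lies 29.1 kcal/mol above the minimum at the product end of the path. The calculation gives a reaction energy of -31.9 kcal/mol in electronic energy between the minima at the two ends of the path at B3LYP-D3(BJ)/def2-SVP in the gas phase.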